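Notes to self, the step as drawn: `C/[CH:7]=[CH:1]/[CH:5]=[CH2:3].c1cncc(C[CH:2]=[O:9])c1>>C[C@@H:7]1[CH:1]=[CH:5][CH2:3][O:9][C@H:2]1Cc1cccnc1`. C7 carries a methyl group, and C3 is the bare methylene end of the diene. C2 is the aldehyde carbon, and a methylene link joins it to a pyridine ring. O9 is the aldehyde oxygen.

The step drawn here, read from left to right, is a hetero-Diels-Alder reaction of a diene with a heterodienophile.

C7-C2 forms and C3-O9 forms, so the product has a six-membered ring that holds O9. C1-C5 rises to a double bond. C7-C1 drops to a single bond, and C5-C3 drops to a single bond. C2-O9 drops to a single bond as well. The transition state is exo, and its reacting atoms form a ring of six.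

The forecaster reasoned that an aldehyde with no Lewis acid and no strong activation should be a poor partner. It argued that the carbon-oxygen double bond is strong and that the distant pyridine cannot conjugate with the carbonyl. The methyl group should help only modestly by raising the highest occupied orbital of the diene. The forecaster expected a barrier above those of all-carbon cycloadditions. The forecaster reasoned that losing the carbonyl pi bond should make the step less exothermic than an all-carbon case, but it still expected a clearly exothermic step.

For the energies, the level is ωB97M-V/def2-TZVP//B3LYP-D3(BJ)/def2-SVP in the gas phase, the energies are given in electronic energy and a barrier is counted from the separated molecules, unless something else is named. In the calculation the saddle point has a barrier that comes to 25.8 kcal/mol in electronic energy above the separated molecules at ωB97M-V/def2-TZVP//B3LYP-D3(BJ)/def2-SVP in the gas phase. The blind forecast of 33.0 kcal/mol for the barrier in electronic energy above the separated molecules at ωB97M-V/def2-TZVP//B3LYP-D3(BJ)/def2-SVP in the gas phase turned out 7.2 kcal/mol too high.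

That is the bare electronic energy, and the other kinds build on it. Next in line stands a barrier that comes to 28.3 kcal/mol in electronic energy with zero-point energy above the separated molecules at ωB97M-V/def2-TZVP//B3LYP-D3(BJ)/def2-SVP in the gas phase.

The enthalpy of activation is the enthalpy difference between the saddle point and the starting point, meaning electronic energy plus the zero-point and thermal terms on both. For this step the calculation has a barrier that comes to 27.2 kcal/mol in enthalpy above the separated molecules at ωB97M-V/def2-TZVP//B3LYP-D3(BJ)/def2-SVP in the gas phase.

Free energy brings a barrier that comes to 42.0 kcal/mol in free energy (harmonic, 1 atm) above the separated molecules at ωB97M-V/def2-TZVP//B3LYP-D3(BJ)/def2-SVP in the gas phase. The treatment of low modes then gives a barrier that comes to 42.7 kcal/mol in free energy (low modes after Grimme, 1 atm) above the separated molecules at ωB97M-V/def2-TZVP//B3LYP-D3(BJ)/def2-SVP in the gas phase. The standard state comes last, with a barrier that comes to 40.1 kcal/mol in free energy (harmonic, 1 M) above the separated molecules at ωB97M-V/def2-TZVP//B3LYP-D3(BJ)/def2-SVP in the gas phase and a barrier that comes to 40.8 kcal/mol in free energy (low modes after Grimme, 1 M) above the separated molecules at ωB97M-V/def2-TZVP//B3LYP-D3(BJ)/def2-SVP in the gas phase.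

All of that starts from the separated molecules. The other starting point is the complex that the aldehyde and the diene form. From there the step has a barrier that comes to 28.7 kcal/mol in electronic energy above the complex of the two partners at ωB97M-V/def2-TZVP//B3LYP-D3(BJ)/def2-SVP in the gas phase. The same saddle point also shows a barrier that comes to 34.0 kcal/mol in free energy (harmonic, 1 atm) above the complex of the two partners at ωB97M-V/def2-TZVP//B3LYP-D3(BJ)/def2-SVP in the gas phase.

Now where the step leads.

The path ends with a reaction energy of -24.6 kcal/mol in electronic energy between the minima at the two ends of the path at ωB97M-V/def2-TZVP//B3LYP-D3(BJ)/def2-SVP in the gas phase.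

The path also shows a reaction energy of -22.2 kcal/mol in electronic energy between the minima at the two ends of the path at B3LYP-D3(BJ)/def2-SVP in the gas phase.

The two sides have a reaction energy of -27.5 kcal/mol in electronic energy between the separate, relaxed molecules of the two sides at ωB97M-V/def2-TZVP//B3LYP-D3(BJ)/def2-SVP in the gas phase.

The blind forecast of -14.0 kcal/mol for the reaction energy in electronic energy between the separate, relaxed molecules of the two sides at ωB97M-V/def2-TZVP//B3LYP-D3(BJ)/def2-SVP in the gas phase turned out 13.5 kcal/mol too high.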